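Around the metal sit a hydride and a side-on alkene, the end of an arm on a five-membered lactone that also carries a benzylamino group: `[CoH:1]<-1(<-[P:2](C)(C)C)(<-[C-]#[O+])(<-[CH2:3]=[CH:5]1C[C@@H]1C(=O)OC[C@H]1NCc1ccccc1)<-[C-]#[O+]>>[Co:1](<-[P:2](C)(C)C)(<-[C-]#[O+])([C@@H:5]([CH3:3])C[C@H]1[C@@H](COC1=O)NCc1ccccc1)<-[C-]#[O+]`. At the start Co1 carries trimethylphosphine and two carbon monoxide ligands. C5 is the inner alkene carbon, bonded to the arm, and C3 is the terminal one. The step is an insertion of an alkene into a cobalt-hydrogen bond that gives the branched alkyl. C3-H1 forms while Co1-H1 and Co1-C3 turn into an agostic contact. In the drawn end, cobalt holds C5, which carries the new methyl group and the arm to the lactone. At the start P2 stands opposite H1 on Co1, and at the end it stands beside H1. The alkene starts turned across the bond from Co1 to H1 and must line up on the way. Behind the geometries and energies stands OrbMol v2, a neural network potential; OrbMol v2 imitates ωB97M-V/def2-TZVPD, and a small network taught at that level on similar steps corrected energies and geometries alike. All three points were computed with paired spins, as a singlet.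

The forecaster was given the drawing, the kind of step, the method and a note on the starting form, and no number. The forecaster judged the start a crowded hydride, and it reasoned that reorganising the alkene and the ligands added some cost to an otherwise easy hydrogen shift. It reasoned that the strong phosphine donor made the hydride electron-rich and mobile, while the carbonyls left the alkene electrophilic, and it judged that both effects favoured a low barrier. It then added a further cost for the hindrance at substituted C5, where the branched direction puts the metal. The forecaster expected a slightly uphill step: the new carbon-hydrogen and metal-carbon bonds paid for the lost metal-hydrogen bond and alkene hold, the lost coordination and the bulk of the secondary alkyl offset that gain, and a side-on contact from the new methyl group recovered some energy. It expected a saddle point that looked like a hydride still largely held by the metal, with the hydrogen still far from C3, as it reasoned that hydride transfers of this kind keep a strong metal-hydrogen contact.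

Now for the energies. Barriers count from the first minimum, in gas-phase electronic energy. The calculation gave a barrier of 10.1 kcal/mol. A single initial conformer stands behind the barrier. The step ends 2.1 kcal/mol above its start, which leaves 8.0 kcal/mol for the reverse step. Zero-point energy is not part of the electronic energies, and a hydrogen moves in this step. The guess for the barrier, 11.0 kcal/mol, lay 0.9 kcal/mol too high. On the end minus the start the forecaster said 2.0 kcal/mol, which is 0.1 kcal/mol too low.

Now for the geometry. C3-H1 is 1.62 Å at the top of the barrier and 1.16 Å in the final form. The guess of 1.70 Å for C3-H1 in the transition state ended up 0.08 Å too long. Co1-H1 goes from 1.46 Å in the starting form to 1.50 Å at the top of the barrier and to 1.75 Å in the final form. The guess for Co1-H1 in the transition structure, 1.55 Å, came out 0.05 Å too long. In the starting form Co1-C3 is 2.06 Å, at the top of the barrier 2.10 Å, in the final form 2.21 Å. C5-C3 is 1.40 Å in the starting form, 1.41 Å at the top of the barrier and 1.50 Å in the final form. Co1-C5 is 2.06 Å at the top of the barrier and 1.95 Å in the final form. The angle C5-Co1-H1 measures 88° at the top of the barrier, and the angle Co1-H1-C3 is 85° at the top of the barrier. At the end H1 and C3 are held by Co1 in an agostic contact, which the drawing leaves out. Forms with the ligands rearranged were not computed. No other reactive group of the molecule was tried. The drawing fixed which carbon ends on cobalt, and the calculation did not choose it.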